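Let us begin with what the forecaster had on the board: the structures, the bonds that change, the level and the medium, and no number from the calculation. We write the step up as drawn: `CC(=O)O[C:4]1=[CH:8][CH2:7][O:2][S@@:3](=O)[CH2:6]1>>CC(=O)O[C:4]([CH:8]=[CH2:7])=[CH2:6].O=[S:3]=[O:2]`. The step drawn here, read from left to right, is a retro-hetero-Diels-Alder loss of sulfur dioxide from a sultine to a diene.

We read the ring off the labels, one atom at a time. C4, C8, C7, O2, S3 and C6 close a ring of six atoms. C4 carries the ester group through its oxygen and is doubly bonded to C8. S3 carries another oxygen outside the ring. C7 is bound to O2, and C6 is bound to S3. Now we look across the arrow. C6-S3 breaks. C7-O2 breaks. C6-C4 rises to a double bond, and so does C8-C7. C4-C8 drops to a single bond. O2-S3 rises to a double bond. What stays behind is the diene `C=CC(=C)OC(C)=O`, and what leaves is `O=S=O`.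

That is all anyone can read from the drawing, so we follow the forecaster from there. The forecaster reasoned that this ring should be weak. It expected the carbon-sulfur bond to be long and soft, and it expected the carbon-oxygen bond to stretch easily. The forecaster thought that the ester group on C4 should add some stabilization at C6 while the carbon-sulfur bond stretched. The forecaster inferred the height of the barrier from that weakness. The forecaster expected both breaking bonds to be stretched past their normal lengths at the transition state and still unsevered. The forecaster expected the diene to be partly formed at that point. The forecaster concluded that the transition state should sit midway along the path.

With that on the board, we turn to the calculation. It locates an endo transition state whose reacting atoms form a ring of six atoms, and that saddle point has a single imaginary frequency of 371i cm-1. What does the optimised structure hold for the two breaking bonds? On the carbon-sulfur side we have C6-S3 at 1.85 Å at the reactant end of the path and C6-S3 at 2.18 Å at the transition state. The forecast of 2.45 Å for C6-S3 is 0.27 Å longer than the calculated value. On the carbon-oxygen side we have C7-O2 at 1.43 Å at the reactant end of the path and C7-O2 at 1.97 Å at the transition state. The forecast of 2.05 Å for C7-O2 is 0.08 Å longer than the calculated value and counts as a hit.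

Next we watch the motion that carries the molecule across the saddle point. C7-O2 makes up 79% of the stretching of the two breaking bonds in the imaginary mode, and C6-S3 makes up 21% of the stretching of the two breaking bonds in the imaginary mode.

We leave the lengths now and go to the electrons, so a word on our terms goes up on the board. By bond order is meant the Wiberg bond order in the IAO basis, by charge the IAO charge, at B3LYP-D3(BJ)/def2-SVP. Let us take the atoms that part company. On the ring oxygen we pair O2 with a charge of -0.56 e at the reactant end of the path with O2 with a charge of -0.69 e at the transition state. The sulfur shows S3 with a charge of 1.25 e at the reactant end of the path and S3 with a charge of 1.28 e at the transition state. At one carbon end we read C6 with a charge of -0.42 e at the reactant end of the path and C6 with a charge of -0.39 e at the transition state. At the other carbon end we read C7 with a charge of -0.05 e at the reactant end of the path and C7 with a charge of -0.12 e at the transition state.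

Then the bonds themselves. The two that break stand with C6-S3 with a bond order of 0.47 and C7-O2 with a bond order of 0.41. Around the carbon chain the computed structure has C6-C4 with a bond order of 1.28, C8-C7 with a bond order of 1.43 and C4-C8 with a bond order of 1.39. Inside the departing fragment we find O2-S3 with a bond order of 1.08. How far along is each breaking bond? C6-S3 has covered 47% of the way to its product bond order, and C7-O2 has covered 58% of the way to its product bond order. The two breaking bonds have made 52% of their change in bond order on average. The blind forecast that the transition state would be central holds: the saddle point is central.

That leaves the energies, and we need their convention on the board. Barriers are counted from the reactant at its lowest located minimum; unless something else is named they are given in enthalpy, in the gas phase, at ωB97M-V/def2-TZVP//B3LYP-D3(BJ)/def2-SVP. For the step as a whole we get an 8.2 kcal/mol reaction energy in enthalpy between the separate, relaxed molecules of the two sides at ωB97M-V/def2-TZVP//B3LYP-D3(BJ)/def2-SVP in the gas phase. The climb to the saddle point comes out as a 23.3 kcal/mol barrier in enthalpy above the reactant at its lowest located minimum at ωB97M-V/def2-TZVP//B3LYP-D3(BJ)/def2-SVP in the gas phase. The blind forecast of 22.0 kcal/mol for the barrier in enthalpy above the reactant at its lowest located minimum at ωB97M-V/def2-TZVP//B3LYP-D3(BJ)/def2-SVP in the gas phase lies 1.3 kcal/mol under the calculated value and counts as a hit.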